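The reacting atoms of `Nc1ncc[cH:5][n:9]1` are two neighbours in a six-membered ring: C5 carries H5, and N9 is a ring nitrogen with no hydrogen, whose other neighbour is the ring carbon bearing the amino group. The step as drawn is `Nc1ncc[cH:5][n:9]1>>Nc1ncc[c-:5][nH+:9]1`. In this step, as in every member of its class, a hydrogen-nitrogen bond forms and a carbon-hydrogen bond breaks; the members are steps that start from one molecule, all from two public data sets and recomputed here. Membership goes by the changing bonds and by which of them share an atom, not by what else the molecule bears; the largest member has 9 non-hydrogen atoms. The reactant is an aminopyrimidine, a neutral ring of four carbons and two nitrogens, with the two ring nitrogens on either side of the carbon that holds the amino group. The amino group stands one atom away from N9, and two atoms away from C5. The other neighbour of C5 is a ring carbon that carries a hydrogen of its own. H5 is the one atom that changes place, and it passes between two atoms bonded directly to each other. C5-H5 breaks and N9-H5 forms. The product, `Nc1ncc[c-:5][nH+:9]1`, has a new bond from N9 to H5, and N9 now bears a formal positive charge. C5 now has a formal negative charge and carries no hydrogen. The two formal charges stand on adjacent ring atoms, and the molecule as a whole stays neutral. Barriers from the minimum at the reactant end of the path, in electronic energy, in the gas phase, on geometries optimised at B3LYP-D3(BJ)/def2-SVP. -0.1 kcal/mol: by so much this step's barrier moves from B3LYP-D3(BJ)/def2-SVP, 88.4 kcal/mol, to ωB97M-V/def2-TZVP, 88.3 kcal/mol. Eight of ten of the 223 steps of its class computed alike show a move between -2.2 kcal/mol and +1.9 kcal/mol, with a median of -0.8 kcal/mol: this step lies inside that span. The class's median move, -0.8 kcal/mol, is smaller than the allowance, so it is the allowance that counts; what carries over to a next step computed alike is the barrier at B3LYP-D3(BJ)/def2-SVP plus the class's median, with an allowance of 2.7 kcal/mol, as an estimate of the barrier at ωB97M-V/def2-TZVP: it held in eight of ten or more of these steps. Taken as it is, this step's barrier at B3LYP-D3(BJ)/def2-SVP misses the one at ωB97M-V/def2-TZVP by 0.1 kcal/mol; the class's median added gives a sum of 87.6 kcal/mol, 0.7 kcal/mol away: within the allowance; on this step the median added makes the miss larger, not smaller. This step belongs to the 223 steps counted.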